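Bonds to make and break, labels as in `C[S@@:2]([S:9][CH3:6])=[O:1]>>[CH2:6]=[S:9].C[S:2][OH:1]`: H6-O1 forms, H6-C6 breaks, S9-S2 breaks. The step drawn here, read from left to right, is a syn elimination of a thiosulfinate over five centres, giving a thiocarbonyl compound and a sulfenic acid. The reactant `[CH3:6][S:9][S@:2](C)=[O:1]` has two sulfurs joined to each other. S2 is the sulfinyl sulfur: drawn as a stereocentre, it carries O1 by a double bond and also a methyl group. S9 has two neighbours, S2 and C6. C6 is a methyl carbon holding H6 and two further hydrogens. H6 passes from C6 to O1. C6-S9 rises to a double bond, which gives `[CH2:6]=[S:9]`, thioformaldehyde, with S9 as its thiocarbonyl sulfur. S2-O1 drops to a single bond, and O1 carries the former H6 in `CSO`, methanesulfenic acid. At the saddle point the reacting atoms form a ring of five atoms. Each barrier stands above the reactant at its lowest located minimum; the barriers told here are electronic energies, all at B3LYP-D3(BJ)/def2-SVP; a solvent model enters by single points alone, on the geometries optimised in the gas phase. The barrier of this step is 18.6 kcal/mol in a conductor-like polarizable continuum model of acetonitrile, 18.1 kcal/mol in the SMD (solvation model based on density) continuum model of acetonitrile, a shift of -0.5 kcal/mol with the change of model. Looking at all 96 counted steps of this class, the median of the shifts is -0.5 kcal/mol, and -0.7 kcal/mol to -0.3 kcal/mol is the span of eight in ten; this step, itself counted, lies within that span. For a further step that belongs to this class, the estimate of the barrier in the SMD model of acetonitrile is the value in the conductor-like model of acetonitrile less 0.5 kcal/mol, in most cases within 0.2 kcal/mol, the span's greatest distance from the median; such a margin leaves each model's own error aside. For the step at hand, 18.6 kcal/mol less 0.5 kcal/mol gives 18.1 kcal/mol, the very value computed in the SMD model of acetonitrile, to the tenth; had nothing been taken off, 0.5 kcal/mol would lie between the two.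

How often such an estimate holds was counted on some computed cases of the class; for further cases it may hold less often.

A basis as small as def2-SVP describes oxidised sulfur poorly. On the same geometries the more reliable ωB97M-V/def2-TZVP puts this step's gas-phase barrier 11.2 kcal/mol higher than B3LYP-D3(BJ)/def2-SVP does.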